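What does the barrier of this step come to at two levels of theory, and what do I allow for on a next step of the same class?

Let us start with what sits at the reacting atoms in the drawing: `Fc1cccc([C:6](=[O:2])[CH2:3][B:7]2OCCCO2)c1>>Fc1cccc([C:6]([O:2][B:7]2OCCCO2)=[CH2:3])c1`. The step drawn here, read from left to right, is a 1,3-shift of boron from carbon to oxygen in an alpha-boryl ketone.

On the left, C6 is a carbonyl carbon. It carries O2 by a double bond, and its other two neighbours are an aromatic ring and the methylene carbon C3. That aromatic ring has a fluorine atom meta to C6. C3 bears two hydrogens and links C6 to B7. Besides C3, B7 is bonded to two oxygens of its own ring. Counted round, this boron ring has six members: the boron, two oxygens and three methylene carbons.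

Now follow the atoms C3, C6 and O2. They make a chain of three, with B7 at its carbon end and nothing on its oxygen end. In this step B7-C3 breaks and B7-O2 forms, which puts the boron at the oxygen end of the chain. C3-C6 rises to a double bond, and C6-O2 drops to a single bond. In the product, C3 is a terminal methylene double-bonded to C6, O2 links C6 to B7, and B7 bears three oxygens.

Gas phase, electronic energies, barriers from the reactant at its lowest located minimum; the geometries come from B3LYP-D3(BJ)/def2-SVP. Between B3LYP/def2-SVP and B3LYP-D3(BJ)/def2-SVP this step's barrier moves by +1.5 kcal/mol: from 26.9 kcal/mol to 28.4 kcal/mol. The median move among 88 steps of its class computed alike is +0.9 kcal/mol; the middle eight tenths reach from 0.0 kcal/mol to +2.4 kcal/mol: this step lies inside that span. The steps scatter around the class's median move, +0.9 kcal/mol, by more than its size, so mind the allowance first; the B3LYP-D3(BJ)/def2-SVP barrier of a next step computed alike is estimated from its B3LYP/def2-SVP barrier by adding the class's median, and 1.5 kcal/mol is the allowance: eight of ten or more of the steps counted came within the allowance. Before anything is added, this step's two barriers stand 1.5 kcal/mol apart; the class's median added gives a sum of 27.8 kcal/mol, 0.6 kcal/mol away: within the allowance. The 88 steps counted include this step.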